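`N#CC/[CH:9]=[S+:3]/[O-:8].CC[C:1]#[C:5]C(=O)OC`

Two bonds have to be made in this step, C9-C5 and O8-C1, and the reaction as drawn is `N#CC/[CH:9]=[S+:3]/[O-:8].CC[C:1]#[C:5]C(=O)OC>>CC[C:1]1=[C:5](C(=O)OC)[C@H:9](CC#N)[S:3][O:8]1`. C9-S3, a double bond in the drawing, drops to a single bond, and C5-C1, a triple bond in the drawing, drops to a double bond. In `N#CC/[CH:9]=[S+:3]/[O-:8]`, C9 carries one hydrogen and a methylene group bearing the cyano group, while S3 has a formal positive charge and O8 a formal negative charge. In `CC[C:1]#[C:5]C(=O)OC`, C1 bears the ethyl group and C5 bears the methyl ester group. The new bonds tie the two outer atoms of the chain C9, S3, O8 to the two carbons of the alkyne, C9 to the ester-bearing C5 and O8 to the ethyl-bearing C1. The drawn product `CC[C:1]1=[C:5](C(=O)OC)[C@H:9](CC#N)[S:3][O:8]1` therefore holds a ring of five atoms. Around that ring C1 is joined to C5, C5 to C9, C9 to S3, S3 to O8 and O8 back to C1, and the formal charges on S3 and O8 are gone. As drawn, from left to right, this step is a 1,3-dipolar cycloaddition of a sulfine (a thiocarbonyl oxide) to an alkyne.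

Three things stay open: how high the climb is, where the transition state lies, and how the changes at C9-C5 and O8-C1 relate along the path. Two conventions are needed to follow them. What follows is electronic energy at B3LYP-D3(BJ)/def2-SVP in the gas phase wherever nothing else is named, with each barrier counted from the complex of the two partners. Bond orders are Wiberg bond orders in the IAO basis.

The atoms to look at are the two pairs C9 and C5, O8 and C1. 26% into the stretch of the path in which the bonds change, the electronic energy at B3LYP-D3(BJ)/def2-SVP in the gas phase stands at 16.9 kcal/mol above the complex of the two partners; C9-C5 is 2.44 Å long (bond order 0.17), O8-C1 is 2.24 Å long (0.19). Where does the transition state lie? The transition state lies at 35% of the stretch of the path in which the bonds change. Judged by how far the bond changes have come, the transition state is early. How high is the climb to that saddle point? The climb comes out as an 18.0 kcal/mol barrier in electronic energy above the complex of the two partners at B3LYP-D3(BJ)/def2-SVP in the gas phase. Beside it stands a 24.3 kcal/mol barrier in electronic energy above the complex of the two partners at ωB97M-V/def2-TZVP//B3LYP-D3(BJ)/def2-SVP in the gas phase.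

Do C9-C5 and O8-C1 change together or one after the other? Along the path C9-C5 and O8-C1 change together. At what point of the stretch is each of these two bonds half changed? C9-C5 is half changed at 46% of the stretch of the path in which the bonds change, and O8-C1 is half changed at 51% of that stretch.

The next bonds to look at are again C9-C5 and O8-C1. 98% into the stretch of the path in which the bonds change, the electronic energy at B3LYP-D3(BJ)/def2-SVP in the gas phase stands at 39.0 kcal/mol below the complex of the two partners; C9-C5 is 1.56 Å long (bond order 0.96), O8-C1 is 1.38 Å long (1.06). At 98% of that stretch the path is not yet at its end: the energy there lies 25.2 kcal/mol above the minimum at the product end of the path. The calculation gives a reaction energy of -64.2 kcal/mol in electronic energy between the minima at the two ends of the path at B3LYP-D3(BJ)/def2-SVP in the gas phase. The def2-SVP basis is too small for the bonds of oxidised sulfur. On the same geometries the more reliable ωB97M-V/def2-TZVP gives this step a reaction energy of -55.5 kcal/mol.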